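`N#CC/[CH:8]=[CH:6]\[CH2:1][O:2][C:7]#[N:9]>>N#CC[C@@H:8]([CH:6]=[CH2:1])[N:9]=[C:7]=[O:2]`

`C1CCC(/[CH:8]=[CH:6]\[CH2:1][O:2][C:7]#[N:9])C1>>C1CCC([C@@H:8]([N:9]=[C:7]=[O:2])[CH:6]=[CH2:1])C1`

Taken from left to right as drawn, the one reaction is a [3,3]-sigmatropic rearrangement of an allylic cyanate or thiocyanate to an isocyanate or isothiocyanate and so is the other.

Both reactions share one reacting chain, and each right-hand side holds the atoms of its left-hand side in a new order. On the left-hand side, the cyanomethyl member and the cyclopentyl member are each an allylic cyanate: the alkene C8-C6, then the methylene carbon C1, then O2, which carries C7, with C7 triple-bonded to N9. On the right-hand side, each is an isocyanate: N9, C7 and O2 stand in a row, with N9 on C8, and C8 also bears a vinyl group made of C6 and a terminal methylene, C1.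

N9-C8 forms as a new bond, and O2-C1 breaks. C7-O2 rises to a double bond, as does C1-C6. C6-C8 drops to a single bond. N9-C7 is a triple bond on the left-hand side and a double bond on the right-hand side.

The changed group is the one on C8. In the cyanomethyl member it is a methylene carrying a cyano group, separate from the C7 and N9 unit; in the cyclopentyl member it is a saturated ring of five carbons, joined through one ring carbon. On both sides the group sits directly on C8, an atom whose bonds change: on the left-hand side C8 is an alkene carbon, and on the right-hand side it also bears N9.

Only the level changes; the reaction energies stay electronic and in the gas phase; reaction energies are ranked with their signs, the more negative being the lower, and not ranked at 1.0 kcal/mol or less apart; at neither level is a structure relaxed again: reactants and products stand as optimised at B3LYP-D3(BJ)/def2-SVP; both reaction energies are defined alike: the difference between the reactant and the product, each at its lowest located minimum, with the left-hand side subtracted.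

At B3LYP/def2-SVP, -32.0 kcal/mol is computed as the reaction energy of the cyanomethyl member, -28.3 kcal/mol as that of the cyclopentyl member, so that the cyanomethyl member lies 3.7 kcal/mol lower.

The reaction energies at B3LYP-D3(BJ)/def2-SVP are -31.3 kcal/mol (the cyanomethyl member) and -30.2 kcal/mol (the cyclopentyl member); the difference comes to 1.1 kcal/mol, and the lower value belongs to the cyanomethyl member.

The difference, the cyclopentyl member's reaction energy less the cyanomethyl member's, is what a formal exchange would cost or give: the cyclopentyl member's reaction forwards together with the cyanomethyl member's backwards.

The cyanomethyl member's reaction energy shifts by +0.7 kcal/mol between B3LYP/def2-SVP and B3LYP-D3(BJ)/def2-SVP; the cyclopentyl member's shifts by -1.9 kcal/mol; with its sign, the difference is +3.7 kcal/mol before and +1.1 kcal/mol after the change, 2.6 kcal/mol apart.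

Within the class (206 counted pairs from 148 reactions), this change of level shifts a reaction energy by 1.0 kcal/mol and the difference within a pair by 0.7 kcal/mol, median sizes; in eight pairs out of ten the difference changes by at most 1.4 kcal/mol; ranking is possible at B3LYP/def2-SVP for 144 pairs: at B3LYP-D3(BJ)/def2-SVP the ranking comes out the same in 125, opposite in none, too close to call in 19; that count includes this pair.

If a further pair from the class is to be judged, carry the difference at B3LYP/def2-SVP over unchanged; eight times out of ten the difference at B3LYP-D3(BJ)/def2-SVP lies within 1.4 kcal/mol of that; of the 144 ranked pairs the ranking survives in 125; the 0.7 kcal/mol of a difference compares with 1.0 kcal/mol for a reaction energy on its own: larger, though not double; agreement between the two settings is counted; the accuracy of either level is a separate matter.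

In this pair the difference changes by 2.6 kcal/mol, outside the rule's 1.4 kcal/mol; at B3LYP/def2-SVP as at B3LYP-D3(BJ)/def2-SVP, the lower reaction energy belongs to the cyanomethyl member.

How often such an estimate holds was counted on some computed cases of the class; for further cases it may hold less often.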